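`C[C:3](/[CH:6]=[C:2](/c1ccc(Br)cc1)[CH:1]=[CH2:9])=[C:5]=O`

In the reactant, a methyl group sits on C3, right beside the ketene carbon C5, and a phenyl ring with bromine at its para position sits on C2, with C6 lying between C2 and C3: `C[C:3](/[CH:6]=[C:2](/c1ccc(Br)cc1)[CH:1]=[CH2:9])=[C:5]=O>>C[C:3]1=[CH:6][C:2](c2ccc(Br)cc2)=[CH:1][CH2:9][C:5]1=O`. The step drawn here, read from left to right, is a six-electron ring closure of a dienylketene to a cyclohexa-2,4-dienone.

The reactant is an open chain of six carbons, running from C5 through C3, C6, C2 and C1 to C9. C5 carries the oxygen and has no hydrogen. C3 and C2, the two carbons bearing the substituents, have no hydrogen either. C6 and C1 carry one hydrogen each, and C9 is a methylene end with two. The carbon-carbon double bonds as drawn lie at C5-C3, C6-C2 and C1-C9. The product is a six-membered ring made of those six carbons, with the ketone carbon C5 lying between the methyl-bearing C3 and the methylene C9. C5-C9 is the new bond: it joins the two ends of the chain, a carbon with no hydrogen to a carbon with two. No link between two atoms is cut in the drawing. C5-C3 drops to a single bond, C6-C2 drops to a single bond and C1-C9 drops to a single bond. C3-C6 rises to a double bond, and C2-C1 rises to a double bond.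

The energies are electronic, in the gas phase; by reaction energy is meant the difference between the minima at the two ends of the path; only the level of the energy changes: the geometries are those of B3LYP-D3(BJ)/def2-SVP. From M06-2X/def2-TZVP to ωB97M-V/def2-TZVP this step's reaction energy goes from -31.5 kcal/mol to -33.5 kcal/mol, a shift of -2.0 kcal/mol. In this class, with 67 steps counted, the shift has a median of -2.0 kcal/mol, eight of ten from -2.4 kcal/mol to -1.8 kcal/mol; this step is among those counted and lies inside that span. Given a further step of the class, the estimate of the reaction energy at ωB97M-V/def2-TZVP is the value at M06-2X/def2-TZVP less 2.0 kcal/mol, with a margin of 0.4 kcal/mol, as far as that span reaches from the median; it is the shift's spread that the margin measures: how near either level comes to the true value is another matter. Worked on this step, -31.5 kcal/mol less 2.0 kcal/mol makes -33.5 kcal/mol: the value at ωB97M-V/def2-TZVP, to the tenth.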